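Look at what sits on the reacting atoms. In the imine `[H]/N=[CH:2]/C`, C2 carries a methyl group, a doubly bound nitrogen and the hydrogen H2. In `C=[C:7](N)[O:3]C`, C7 carries a methylene end, an amino group and the oxygen O3, and O3 bears a methyl group. You can see the whole change in one line: `[H]/N=[CH:2]/C.C=[C:7](N)[O:3]C>>C[OH:3].[H]/N=[C:2](/C)[C:7](=C)N`. Four bonds are involved. C7-C2 forms and O3-H2 forms, C2-H2 breaks and C7-O3 breaks, so methanol leaves and the two carbon skeletons end up joined. At the transition state the reacting atoms form a ring of four atoms.

What would you predict from the structures alone? The forecaster reasoned that the hydrogen on C2 was not acidic. It concluded that a strong carbon-hydrogen bond would have to break in a four-center exchange. It expected such an exchange to carry a barrier well above anything a polar addition would show. The forecaster thought the amino group on C7 would only trim that barrier. For the sequence, the forecaster expected C7-C2 to develop first because the two carbons could approach at little cost. The hydrogen shift from C2 to O3 and the loss of C7-O3 should wait until the carbons stood close enough to close the ring. A roughly thermoneutral reaction with so heavy a bond-breaking load should have its transition state near the middle of the path. The forecaster concluded that this staggered timing would make the path run in two stages.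

Now walk the path with me. What follows is electronic energy at B3LYP-D3(BJ)/def2-SVP in the gas phase wherever nothing else is named, with each barrier counted from the complex of the two partners. Bond orders are Wiberg bond orders in the IAO basis. Keep your eye on C7-O3 and O3-H2: 25% into the stretch of the path in which the bonds change, the electronic energy at B3LYP-D3(BJ)/def2-SVP in the gas phase stands at 51.9 kcal/mol above the complex of the two partners; C7-C2 is 2.47 Å long (bond order 0.04), O3-H2 is 1.64 Å long (0.07), C2-H2 is 1.08 Å long (0.84), C7-O3 is 1.72 Å long (0.72).

Where does the transition state lie? The transition state lies at 54% of the stretch of the path in which the bonds change. Then read C2-H2 and C7-C2 alongside the other two bonds: 54% into the stretch of the path in which the bonds change, the electronic energy at B3LYP-D3(BJ)/def2-SVP in the gas phase stands at 89.7 kcal/mol above the complex of the two partners; C7-C2 is 2.25 Å long (bond order 0.26), O3-H2 is 1.12 Å long (0.49), C2-H2 is 1.51 Å long (0.33), C7-O3 is 1.94 Å long (0.39). At 54% of that stretch the path is not yet at its end: the energy there lies 98.3 kcal/mol above the minimum at the product end of the path. The calculation gives a reaction energy of -8.6 kcal/mol in electronic energy between the minima at the two ends of the path at B3LYP-D3(BJ)/def2-SVP in the gas phase. At this level and between these minima, the reaction is more downhill than the roughly thermoneutral one the forecaster expected.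

How high is the barrier? It comes out as a barrier of 94.7 kcal/mol in electronic energy above the complex of the two partners at ωB97M-V/def2-TZVP//B3LYP-D3(BJ)/def2-SVP in the gas phase. Beside it stands a barrier of 89.7 kcal/mol in electronic energy above the complex of the two partners at B3LYP-D3(BJ)/def2-SVP in the gas phase. The blind forecast of 58.0 kcal/mol for the barrier in electronic energy above the complex of the two partners at B3LYP-D3(BJ)/def2-SVP in the gas phase was 31.7 kcal/mol too low. On where the transition state sits, the blind forecast that the transition state would be central holds: the four forming and breaking bonds have made 55% of their change in bond order at the transition state, on average: by that measure (under 40% early, over 60% late) it is central; where it lies on the way, in per cent of the stretch, is another measure.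

Do the bonds change together or one after the other? Along the path C7-C2 lags behind C7-O3. The forecast that C7-C2 would develop before the loss of C7-O3 does not hold. As for the sequence, the blind forecast that C7-C2 would change before O3-H2 along the path has the numbers leaning against it: they put O3-H2 ahead, though not by enough on every measure for a firm call. The forecast that the path would run in two stages does not hold: the path runs in one stage.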